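All four paths in this case begin from the same pair of molecules, the dipole `CC[N+:5](=[CH2:3])[O-:1]` and the imine `C[N:6]=[CH2:7]`. In the dipole, N5 carries the ethyl group and the positive charge, and it stands between the methylene carbon C3, to which it is doubly bonded, and the oxygen O1, which bears the negative charge. In the imine, N6 carries a methyl group and is doubly bonded to the methylene carbon C7. On every path the two ends of the dipole, C3 and O1, each take up one end of the double bond between N6 and C7, and the new ring holds five atoms: C3, N5, O1, N6 and C7. C3-N5 drops to a single bond on every path, and the bond between N6 and C7 drops to a single bond as well.

The paths differ in which end meets which. In one orientation, drawn `CC[N+:5](=[CH2:3])[O-:1].C[N:6]=[CH2:7]>>CC[N:5]1[CH2:3][CH2:7][N:6](C)[O:1]1`, C3 bonds to C7 and O1 bonds to N6, closing `CC[N:5]1[CH2:3][CH2:7][N:6](C)[O:1]1`, with N6 joined directly to O1. Two paths go this way, the exo carbon to dipole carbon path and the endo carbon to dipole carbon path. For the exo carbon to dipole carbon path and for the endo carbon to dipole carbon path alike: this way round is one of two ways in which these two partners could add; calculation alone does not settle which way such partners take in an experiment. In the other orientation, drawn `CC[N+:5](=[CH2:3])[O-:1].C[N:6]=[CH2:7]>>CC[N:5]1[CH2:3][N:6](C)[CH2:7][O:1]1`, C3 bonds to N6 and O1 bonds to C7, closing `CC[N:5]1[CH2:3][N:6](C)[CH2:7][O:1]1`, with C7 joined directly to O1. The endo carbon to dipole oxygen path and the exo carbon to dipole oxygen path go this way. Within each orientation the two paths share their bonds and their product and go by different names: exo where the methyl group on N6 points away from N5, endo where it points to the side of N5.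

How far have the new bonds come at each transition state? How high is each barrier? And what of the reaction energies?

Here the bond orders are of Wiberg's kind, in the IAO basis, at B3LYP-D3(BJ)/def2-SVP. Take the pair that forms C3-C7 and O1-N6. C3-C7 has covered 56% of the way to its product bond order at the transition state of the exo carbon to dipole carbon path, and O1-N6 has covered 36% of the way to its product bond order. The endo counterpart comes next. C3-C7 has covered 57% of the way to its product bond order at the transition state of the endo carbon to dipole carbon path, and O1-N6 has covered 35% of the way to its product bond order. The other orientation forms C3-N6 and O1-C7. C3-N6 has covered 43% of the way to its product bond order at the transition state of the exo carbon to dipole oxygen path, and O1-C7 has covered 43% of the way to its product bond order. Its endo counterpart comes next. C3-N6 has covered 45% of the way to its product bond order at the transition state of the endo carbon to dipole oxygen path, and O1-C7 has covered 33% of the way to its product bond order.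

Now the heights of the four barriers. What follows is electronic energy at ωB97M-V/def2-TZVP on geometries from B3LYP-D3(BJ)/def2-SVP in the gas phase wherever nothing else is named, with each barrier counted from the separated molecules. In rising order of the barrier in electronic energy above the separated molecules at ωB97M-V/def2-TZVP//B3LYP-D3(BJ)/def2-SVP in the gas phase: the endo carbon to dipole oxygen path, 9.9 kcal/mol; the exo carbon to dipole oxygen path, 13.7 kcal/mol; the exo carbon to dipole carbon path, 21.1 kcal/mol; the endo carbon to dipole carbon path, 25.1 kcal/mol. The series has a range of 15.2 kcal/mol between the lowest and the highest value of the barrier in electronic energy above the separated molecules at ωB97M-V/def2-TZVP//B3LYP-D3(BJ)/def2-SVP in the gas phase in the series. Now the two paths that share C3-N6 and O1-C7 as new bonds. The barrier in electronic energy above the separated molecules at ωB97M-V/def2-TZVP//B3LYP-D3(BJ)/def2-SVP in the gas phase of the endo carbon to dipole oxygen path lies 3.8 kcal/mol below that of the exo carbon to dipole oxygen path. The endo carbon to dipole oxygen path is favoured over the exo carbon to dipole oxygen path, of the paths computed.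

What sets the four transition states apart? How evenly do the two new bonds grow at each of them? In rising order of the synchronicity at the transition state: the endo carbon to dipole carbon path, 0.76, and the exo carbon to dipole carbon path, 0.78, about the same; the endo carbon to dipole oxygen path, 0.84; the exo carbon to dipole oxygen path, 0.99. Bond by bond, at the transition state of the exo carbon to dipole carbon path, O1-N6 is less advanced than C3-C7, and at the transition state of the endo carbon to dipole carbon path, C3-C7 is further along than O1-N6. At the transition state of the exo carbon to dipole oxygen path, O1-C7 and C3-N6 are about equally far along. Where along its path does each transition state stand? The transition state of the exo carbon to dipole carbon path is central, and the transition state of the endo carbon to dipole carbon path is central. The transition state of the exo carbon to dipole oxygen path is central, while the transition state of the endo carbon to dipole oxygen path is early.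

The products remain, with O1 bonded to N6 in one ring and to C7 in the other. In the calculation, in rising order of the reaction energy in electronic energy between the separate, relaxed molecules of the two sides at ωB97M-V/def2-TZVP//B3LYP-D3(BJ)/def2-SVP in the gas phase: the endo carbon to dipole oxygen path, -26.7 kcal/mol, and the exo carbon to dipole oxygen path, -26.7 kcal/mol, about the same; the exo carbon to dipole carbon path, -3.1 kcal/mol, and the endo carbon to dipole carbon path, -3.0 kcal/mol, about the same. Does the reaction energy go along with the barrier here? Among the four paths, in every pair that differs in both, the lower barrier in electronic energy above the separated molecules at ωB97M-V/def2-TZVP//B3LYP-D3(BJ)/def2-SVP in the gas phase goes with the lower reaction energy between the separate, relaxed molecules of the two sides; in two further pairs the barrier differs though the reaction energy does not.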